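On seeing the two molecules, the forecaster thought of a dipole adding across an alkene, with both new bonds expected to form in a single act. The forecaster reasoned that the methyl group on the diazo carbon would make that carbon the attacking end. It reasoned that the two carbonyl groups of the anhydride ring should make the alkene ready to take up charge. The forecaster argued that the methyl group on the alkene carbon would get in the way of the approach, and that the carbon-carbon contact should therefore be somewhat stretched. With charge expected to flow one way, the forecaster pictured the carbon-carbon bond as the tighter of the two contacts and the nitrogen-carbon bond as the slacker one. The electronic cost was thought to be small, but the forecaster assumed that bringing two molecules into one would add an entropy price to the free energy. With both contacts expected to be long still, the forecaster concluded that the saddle point should come early.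

What has to be settled before any number is read? The names, to begin with: partner A is `C[CH:6]=[N+:4]=[N-:2]`, which bears N2, N4 and C6, and partner B is `C[C:3]1=[CH:7]C(=O)OC1=O`, which bears C3 and C7. The whole change, as drawn, is `C[CH:6]=[N+:4]=[N-:2].C[C:3]1=[CH:7]C(=O)OC1=O>>C[C@@H:6]1[N:4]=[N:2][C@H:7]2C(=O)OC(=O)[C@@:3]12C`. Two bonds form, C6-C3 and N2-C7, and the reacting atoms make a ring of five at the transition state. The product carries this new ring fused to the anhydride ring along C3-C7, which drops to a single bond, as does N4-C6.

How close have the partners come at the saddle point? For the carbon-carbon contact the optimised structure has a C6-C3 distance of 2.19 Å at the transition state. On this length, the forecast of 2.25 Å for C6-C3 is 0.06 Å longer than the calculated value and counts as a hit. And the other contact? There the same structure shows an N2-C7 distance of 2.27 Å. The forecast of 2.60 Å for N2-C7 is 0.33 Å longer than the calculated value. For scale, the finished ring has a C6-C3 distance of 1.56 Å at the product end of the path and an N2-C7 distance of 1.51 Å.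

A distance says nothing yet about how much bond is there, and a word on definitions is due: by bond order is meant the Wiberg bond order in the IAO basis, by charge the IAO charge, at B3LYP-D3(BJ)/def2-SVP. By that count, C6-C3 has made 40% of its change in bond order at the transition state, and N2-C7 has made 30% of its change in bond order. Over both, the two forming bonds have made 35% of their change in bond order on average. Where on the path does that put the saddle point? The blind forecast that the transition state would be early holds: the saddle point is early.

Which way does charge move between the two molecules? In the calculation, partner A has given up 0.23 e of charge at the transition state. The frontier orbitals can be asked the same question, and the gap from the HOMO of partner B to the LUMO of partner A at B3LYP-D3(BJ)/def2-SVP, 6.9 eV, is larger than the gap from the HOMO of partner A to the LUMO of partner B at B3LYP-D3(BJ)/def2-SVP, 2.7 eV.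

What remains is the height of the climb, and a height means nothing until its convention is fixed: what follows is free energy (low modes after Grimme, 1 M) at ωB97M-V/def2-TZVP on geometries from B3LYP-D3(BJ)/def2-SVP in the gas phase wherever nothing else is named, with each barrier counted from the separated molecules. What goes into the electronic part can be asked by taking the transition state apart, and the 18.8 kcal/mol of electronic energy to distort partner A, the 11.0 kcal/mol of electronic energy to distort partner B and the electronic interaction energy of -24.8 kcal/mol between them add up to the barrier of 5.0 kcal/mol in electronic energy above the separated molecules at B3LYP-D3(BJ)/def2-SVP in the gas phase. How much depends on the functional chosen? The answer is a spread: with the saddle point and the minima on both sides kept as optimised at B3LYP-D3(BJ)/def2-SVP, the barrier in free energy (low modes after Grimme, 1 M) above the separated molecules in the gas phase comes to 18.8 kcal/mol at B3LYP-D3(BJ)/def2-SVP, 19.9 kcal/mol at PBE0-D3(BJ)/def2-TZVP, 21.6 kcal/mol at ωB97X-D/def2-SVP, 24.7 kcal/mol at ωB97X-D/def2-TZVP and 22.3 kcal/mol at ωB97M-V/def2-TZVP. What lies on the far side is a -16.2 kcal/mol reaction energy in free energy (low modes after Grimme, 1 M) between the separate, relaxed molecules of the two sides at ωB97M-V/def2-TZVP//B3LYP-D3(BJ)/def2-SVP in the gas phase. The reference method leaves a barrier of 22.3 kcal/mol in free energy (low modes after Grimme, 1 M) above the separated molecules at ωB97M-V/def2-TZVP//B3LYP-D3(BJ)/def2-SVP in the gas phase. Set against that figure, the blind forecast of 22.0 kcal/mol for the barrier in free energy (low modes after Grimme, 1 M) above the separated molecules at ωB97M-V/def2-TZVP//B3LYP-D3(BJ)/def2-SVP in the gas phase lies 0.3 kcal/mol under the calculated value and counts as a hit.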